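`C/[C:2]([CH3:6])=[S+:5]/[C-:3](C1CC1)C1CC1`

Two cyclopropyl groups sit on C3, the carbon with the formal negative charge, and C3 is bonded to S5, the sulfur with the formal positive charge. S5 is double-bonded to C2, which bears two methyl groups; the carbon of one of them is C6, and H6 is one of its hydrogens. The step as drawn is `C/[C:2]([CH3:6])=[S+:5]/[C-:3](C1CC1)C1CC1>>C[C:2](=[CH2:6])[S:5][CH:3](C1CC1)C1CC1`. The step drawn here, read from left to right, is a 1,4-shift of a hydrogen in a thiocarbonyl ylide, from an alkyl group on one ylide carbon to the other ylide carbon, giving a vinyl sulfide. This is one of two possible 1,4-hydrogen shifts of this thiocarbonyl ylide, and the other was not computed. The H6-C6 bond breaks, the H6-C3 bond forms, and C6-C2 rises to a double bond. Both formal charges are gone in the product, where S5 links an isopropenyl group to a dicyclopropylmethyl group.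

The forecaster reasoned that the cyclic array of H6, C6, C2, S5 and C3 was orbital-allowed, so the barrier should not be prohibitive. It expected a real barrier all the same, since the hydrogen would have to reach across from C6 to C3 and the sulfur lone pairs should stabilise the ylide. The forecaster assumed that the cyclopropyl groups on C3 would mostly stay out of the way. The forecaster judged that the step would remove charge separation. It reasoned that a weak carbon-sulfur pi bond and a carbanion would give way to a strong carbon-carbon double bond and a normal carbon-hydrogen bond. The forecaster concluded that the reaction should run downhill.

In what comes next, barriers are counted from the reactant at its lowest located minimum; unless something else is named they are given in electronic energy, in the gas phase, at ωB97M-V/def2-TZVP//B3LYP-D3(BJ)/def2-SVP. Turning to the height of this shift, the barrier in electronic energy above the reactant at its lowest located minimum in the gas phase, always with the saddle point and the minima on both sides as optimised at B3LYP-D3(BJ)/def2-SVP, comes to 17.0 kcal/mol at B3LYP-D3(BJ)/def2-SVP, 18.3 kcal/mol at B3LYP/6-31G(d), 18.3 kcal/mol at PBE0-D3(BJ)/def2-TZVP and 18.8 kcal/mol at ωB97M-V/def2-TZVP. The blind forecast of 22.0 kcal/mol for the barrier in electronic energy above the reactant at its lowest located minimum at ωB97M-V/def2-TZVP//B3LYP-D3(BJ)/def2-SVP in the gas phase lies 3.2 kcal/mol over the calculated value. One change of method comes first: in electronic energy in the gas phase, the change from B3LYP-D3(BJ)/def2-SVP to B3LYP/6-31G(d)//B3LYP-D3(BJ)/def2-SVP raises the barrier, counted from the reactant at its lowest located minimum, by 1.3 kcal/mol. A second change of method comes next: in electronic energy in the gas phase, the change from B3LYP-D3(BJ)/def2-SVP to PBE0-D3(BJ)/def2-TZVP//B3LYP-D3(BJ)/def2-SVP raises the barrier, counted from the reactant at its lowest located minimum, by 1.3 kcal/mol. Continuum media come last, beginning with one solvent: going from the gas phase to a conductor-like polarizable continuum model of acetonitrile at B3LYP-D3(BJ)/def2-SVP, in electronic energy, moves the barrier, counted from the reactant at its lowest located minimum, by 0.5 kcal/mol, which counts as about the same, and going from the gas phase to the SMD (solvation model based on density) continuum model of acetonitrile at B3LYP-D3(BJ)/def2-SVP, in electronic energy, moves the barrier, counted from the reactant at its lowest located minimum, by 0.2 kcal/mol, which counts as about the same. Then for the second solvent, going from the gas phase to a conductor-like polarizable continuum model of toluene at B3LYP-D3(BJ)/def2-SVP, in electronic energy, moves the barrier, counted from the reactant at its lowest located minimum, by 0.2 kcal/mol, which counts as about the same, and going from the gas phase to the SMD (solvation model based on density) continuum model of toluene at B3LYP-D3(BJ)/def2-SVP, in electronic energy, moves the barrier, counted from the reactant at its lowest located minimum, by 0.1 kcal/mol, which counts as about the same.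

The path ends on a reaction energy in electronic energy between the minima at the two ends of the path at ωB97M-V/def2-TZVP//B3LYP-D3(BJ)/def2-SVP in the gas phase that comes to -38.4 kcal/mol. Beside it stands a reaction energy in electronic energy between the minima at the two ends of the path at B3LYP-D3(BJ)/def2-SVP in the gas phase that comes to -35.2 kcal/mol. There is also a reaction energy in electronic energy between the separate, relaxed molecules of the two sides at ωB97M-V/def2-TZVP//B3LYP-D3(BJ)/def2-SVP in the gas phase that comes to -38.4 kcal/mol. The blind forecast of -48.0 kcal/mol for the reaction energy in electronic energy between the separate, relaxed molecules of the two sides at ωB97M-V/def2-TZVP//B3LYP-D3(BJ)/def2-SVP in the gas phase lies 9.6 kcal/mol under the calculated value.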